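On the left of `C[O:4][C:5]Cl.C[SiH:3](C)c1ccc([N+](=O)[O-])cc1>>C[O:4][C@@H:5](Cl)[Si:3](C)(C)c1ccc([N+](=O)[O-])cc1`, C5 carries two groups, the methoxy oxygen O4 and a chlorine atom. Next to it stands a silane whose Si3 carries two methyl groups, a para-nitrophenyl ring and H3. On the right, C5 holds four groups: O4, chlorine, Si3 and the former H3. Reading across the arrow, C5-Si3 forms, C5-H3 forms, and Si3-H3 breaks. The step drawn here, read from left to right, is an insertion of a singlet carbene into the Si-H bond of a hydrosilane.

Now the sceptic's questions. How high is the saddle point of this step? High in which kind of energy, counted from where, at which level, in which medium? And how far does one quoted figure move when any of those choices moves?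

A figure means nothing until its terms are stated: unless something else is named, barriers are counted from the separated molecules and given in electronic energy, in the gas phase, at ωB97M-V/def2-TZVP//B3LYP-D3(BJ)/def2-SVP. On those terms, the calculation finds a barrier that comes to 6.7 kcal/mol above the separated molecules, in electronic energy at ωB97M-V/def2-TZVP//B3LYP-D3(BJ)/def2-SVP in the gas phase.

That figure holds electronic energy alone, so what has to be known next is what the vibrations contribute. With zero-point energy counted in, the calculation has a barrier that comes to 7.3 kcal/mol above the separated molecules, in electronic energy with zero-point energy at ωB97M-V/def2-TZVP//B3LYP-D3(BJ)/def2-SVP in the gas phase. The enthalpy of activation is the enthalpy difference between the saddle point and the starting molecules, with the thermal and pressure-volume terms included. For this step the answer is a barrier that comes to 7.0 kcal/mol above the separated molecules, in enthalpy at ωB97M-V/def2-TZVP//B3LYP-D3(BJ)/def2-SVP in the gas phase.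

Free energy brings two further choices with it, the treatment of the low modes and the standard state. The harmonic treatment comes first, with a barrier that comes to 20.4 kcal/mol above the separated molecules, in free energy (harmonic, 1 atm) at ωB97M-V/def2-TZVP//B3LYP-D3(BJ)/def2-SVP in the gas phase. The low-mode treatment brings a barrier that comes to 21.1 kcal/mol above the separated molecules, in free energy (low modes after Grimme, 1 atm) at ωB97M-V/def2-TZVP//B3LYP-D3(BJ)/def2-SVP in the gas phase. What does the standard state do to each? The harmonic route now gives a barrier that comes to 18.5 kcal/mol above the separated molecules, in free energy (harmonic, 1 M) at ωB97M-V/def2-TZVP//B3LYP-D3(BJ)/def2-SVP in the gas phase. The low-mode route gives a barrier that comes to 19.2 kcal/mol above the separated molecules, in free energy (low modes after Grimme, 1 M) at ωB97M-V/def2-TZVP//B3LYP-D3(BJ)/def2-SVP in the gas phase.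

Is the figure tied to one functional and basis set? Keeping the geometries and asking again, the barrier in electronic energy above the separated molecules in the gas phase, always with the saddle point and the minima on both sides as optimised at B3LYP-D3(BJ)/def2-SVP, comes to 4.3 kcal/mol at B3LYP-D3(BJ)/def2-SVP, 5.4 kcal/mol at B3LYP-D3(BJ)/6-31G(d), 5.9 kcal/mol at M06-2X/6-311+G(d,p) and 6.7 kcal/mol at ωB97M-V/def2-TZVP. How does each compare with the level of the geometry itself? For one, set against B3LYP-D3(BJ)/def2-SVP, B3LYP-D3(BJ)/6-31G(d)//B3LYP-D3(BJ)/def2-SVP raises the barrier, counted from the separated molecules, by 1.1 kcal/mol; both barriers are in electronic energy in the gas phase. For the other, set against B3LYP-D3(BJ)/def2-SVP, M06-2X/6-311+G(d,p)//B3LYP-D3(BJ)/def2-SVP raises the barrier, counted from the separated molecules, by 1.6 kcal/mol; both barriers are in electronic energy in the gas phase.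

One question about the surroundings remains, since everything so far stands in vacuum. Four continuum treatments answer it. To start, at B3LYP-D3(BJ)/def2-SVP, in electronic energy, a conductor-like polarizable continuum model of acetonitrile in place of the gas phase raises the barrier, counted from the separated molecules, by 3.7 kcal/mol. Next, at B3LYP-D3(BJ)/def2-SVP, in electronic energy, the SMD (solvation model based on density) continuum model of acetonitrile in place of the gas phase raises the barrier, counted from the separated molecules, by 2.1 kcal/mol. Then, at B3LYP-D3(BJ)/def2-SVP, in electronic energy, a conductor-like polarizable continuum model of toluene in place of the gas phase raises the barrier, counted from the separated molecules, by 2.0 kcal/mol. Lastly, at B3LYP-D3(BJ)/def2-SVP, in electronic energy, the SMD (solvation model based on density) continuum model of toluene in place of the gas phase moves the barrier, counted from the separated molecules, by 0.0 kcal/mol: the two values count as about the same.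

Where does the step lead? The path ends with a reaction energy of -60.5 kcal/mol between the minima at the two ends of the path, in electronic energy at B3LYP-D3(BJ)/def2-SVP in the gas phase. The step closes with a reaction energy of -58.2 kcal/mol between the minima at the two ends of the path, in electronic energy at ωB97M-V/def2-TZVP//B3LYP-D3(BJ)/def2-SVP in the gas phase.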